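`[CH:5]#[N+:7][O-:2].[CH2:9]=[S:4]`

Five atoms make up the ring in which the bonds change: C5, N7 and O2 from one molecule, S4 and C9 from the other. In the hydrogen member the two partners are `C#[N+][O-]` and `C=S`, and the reaction is drawn as `[CH:5]#[N+:7][O-:2].[CH2:9]=[S:4]>>[CH:5]1=[N:7][O:2][CH2:9][S:4]1`. Two bonds form, C5-S4 and O2-C9, and they close the ring. S4-C9, a double bond in the drawing, drops to a single bond. C5-N7 is triple as drawn on the left and double on the right. The formal charges on N7 and O2 are gone in the product as drawn.

What is changed? The vinyl member starts from `C=C[C:5]#[N+:7][O-:2]`, and its C5 carries a vinyl group where the hydrogen member has a hydrogen. The partner `C=S` is the same in both reactions. C5 is itself a ring atom and takes on one of the new bonds. The change sits directly on a reacting atom, and the two carbons of the vinyl group stay outside the ring.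

Three questions are open. Does the group alter the barrier? Does it alter the way the two new bonds share the change? Does it alter where the step ends?

The barrier comes up for an answer now, and its energies need a convention: the level is ωB97M-V/def2-TZVP//B3LYP-D3(BJ)/def2-SVP in the gas phase and the energies are given in electronic energy, unless something else is named; a barrier is counted from the separated molecules. Between the two reactions, going from the hydrogen member to the vinyl member lowers the barrier in electronic energy above the separated molecules at ωB97M-V/def2-TZVP//B3LYP-D3(BJ)/def2-SVP in the gas phase by 2.4 kcal/mol, from 3.4 kcal/mol to 1.0 kcal/mol.

Now the transition states. For what follows, bond orders are Wiberg bond orders in the IAO basis, at B3LYP-D3(BJ)/def2-SVP. The vinyl group stands on C5. The bond to ask about is therefore C5-S4, and then O2-C9. How far has each of them come in the two members? The two members are about the same in the mean share of their change in bond order that the two forming bonds have made, the share of its change in bond order that C5-S4 has made and the share of its change in bond order that O2-C9 has made, all at the transition state. Where on the path do the two saddle points stand? In the calculation, the transition state is early in both members.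

How do the two new bonds stand to each other within the vinyl member? Here at the transition state of the vinyl member, C5-S4 and O2-C9 are about equally far along.

How evenly do the bonds change in each member? Side by side, the synchronicity at the transition state of the hydrogen member, 0.94, is smaller than that at the transition state of the vinyl member, 1.00.

Where does the step end? The products are `C1=NOCS1` and `C=CC1=NOCS1`, each with the ring closed. For these two, the reaction energy in electronic energy between the separate, relaxed molecules of the two sides at ωB97M-V/def2-TZVP//B3LYP-D3(BJ)/def2-SVP in the gas phase for the hydrogen member, -49.9 kcal/mol, is higher than that for the vinyl member, -51.1 kcal/mol.

One question remains: how far does the effect on the barrier hang on the level? The barrier in electronic energy above the separated molecules at B3LYP-D3(BJ)/def2-SVP in the gas phase for the vinyl member, -2.3 kcal/mol, is lower than that for the hydrogen member, 0.1 kcal/mol.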